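Let us start with what is drawn on the board. In `N#CC/[CH:9]=[S+:7]/[O-:8]` a cyanomethyl group sits on C9, C9 is doubly bonded to S7, and S7 carries O8, with a formal positive charge on S7 and a formal negative charge on O8. In `FC(F)(F)[C:4]#[CH:6]` the triple bond runs between C4 and C6; C4 bears a trifluoromethyl group and C6 bears a hydrogen. Each molecule has two different reacting ends: C9 and O8 on one side, C4 and C6 on the other.

Two pairings of those ends are open to us. Each forms two bonds and closes a ring of five atoms, made of C9, S7, O8 and the two alkyne carbons. C9-S7 drops to a single bond and C4-C6 drops to a double bond on either path. The substituted carbon at carbon path pairs C9 with C4 and O8 with C6, giving `N#CC[C@@H:9]1[S:7][O:8][CH:6]=[C:4]1C(F)(F)F`. The substituted carbon at oxygen path pairs C9 with C6 and O8 with C4, giving `N#CC[C@@H:9]1[CH:6]=[C:4](C(F)(F)F)[O:8][S:7]1`. The path names tell us what C4 ends up bonded to.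

What would one expect from these structures alone? The forecaster reasoned that the trifluoromethyl group would drain electron density from the triple bond. It reasoned that the vacant orbital of the alkyne would be polarized toward C6. The forecaster thought that C9 would be the softer end and would carry the larger share of the occupied frontier orbital. The forecaster argued that the best orbital match would join C9 to C6 and O8 to C4. The forecaster also reasoned that the substituted carbon at carbon path would bring the cyanomethyl group on C9 up to the trifluoromethyl group on C4. The forecaster expected that the substituted carbon at oxygen path would have the lower barrier, and it judged that the gap would be clear.

The level is ωB97M-V/def2-TZVP//B3LYP-D3(BJ)/def2-SVP in the gas phase and the energies are given in electronic energy, unless something else is named; a barrier is counted from the separated molecules. Now the two barriers: the blind forecast that the substituted carbon at oxygen path would have the lower barrier does not hold: the barrier in electronic energy above the separated molecules at ωB97M-V/def2-TZVP//B3LYP-D3(BJ)/def2-SVP in the gas phase on the substituted carbon at carbon path, 16.4 kcal/mol, is lower than that on the substituted carbon at oxygen path, 18.6 kcal/mol. The blind forecast of 2.0 kcal/mol for the gap by which the substituted carbon at oxygen path would lie below the other, both barriers taken in electronic energy above the separated molecules at ωB97M-V/def2-TZVP//B3LYP-D3(BJ)/def2-SVP in the gas phase, came out 4.2 kcal/mol too large.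

Next we walk each path to its transition state. At both saddle points the reacting atoms form a ring of five atoms. Take the substituted carbon at carbon path: its transition state has C9-C4 at 2.32 Å and O8-C6 at 2.05 Å at the transition state of the substituted carbon at carbon path. To say how far these bonds have come we need a measure: bond orders are Wiberg bond orders in the IAO basis, at B3LYP-D3(BJ)/def2-SVP. C9-C4 has made 29% of its change in bond order at the transition state of the substituted carbon at carbon path, and O8-C6 has made 29% of its change in bond order. At the transition state of the substituted carbon at carbon path, C9-C4 and O8-C6 are about equally far along.

We move the pen to the substituted carbon at oxygen path, where the optimised structure has C9-C6 at 2.24 Å and O8-C4 at 2.14 Å at the transition state of the substituted carbon at oxygen path. C9-C6 has made 33% of its change in bond order, and O8-C4 has made 26% of its change in bond order. Across the pair, the transition state is early in both paths.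

With both saddle points on the board, we can set the two paths side by side. The substituted carbon at carbon path is favoured over the substituted carbon at oxygen path, of the paths computed, and the barrier in electronic energy above the separated molecules at ωB97M-V/def2-TZVP//B3LYP-D3(BJ)/def2-SVP in the gas phase of the substituted carbon at carbon path lies 2.2 kcal/mol below that of the substituted carbon at oxygen path.

What about the two products? The reaction energy in electronic energy between the separate, relaxed molecules of the two sides at ωB97M-V/def2-TZVP//B3LYP-D3(BJ)/def2-SVP in the gas phase on the substituted carbon at carbon path, -62.8 kcal/mol, is lower than that on the substituted carbon at oxygen path, -59.4 kcal/mol.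

Last on the board, the geometry method gets its say on the two transition states: the barrier in electronic energy above the separated molecules at B3LYP-D3(BJ)/def2-SVP in the gas phase on the substituted carbon at carbon path, 5.6 kcal/mol, is lower than that on the substituted carbon at oxygen path, 8.7 kcal/mol.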